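How high is the barrier of this step, and what does that number actually mean?

Let us take it slowly, and begin with what sits on the reacting atoms in the step as drawn, `c1ccc(O/[CH:5]=[CH:6]/[CH:9]=[CH2:4])cc1.FC[CH:1]=[O:8]>>FC[C@H:1]1[C@H:5](Oc2ccccc2)[CH:6]=[CH:9][CH2:4][O:8]1`. On the four-carbon chain, C5 carries the phenoxy group through its oxygen, and C4 is a bare methylene end, with C6 and C9 lying between them. On the other partner, C1 carries the fluoromethyl group and is double-bonded to O8. The new bonds are C5-C1 and C4-O8. C5-C6 and C9-C4 each drop to a single bond, C6-C9 rises to a double bond, and C1-O8 drops to a single bond. The product is a six-membered ring that contains O8, with the phenoxy group and the fluoromethyl group on neighbouring ring carbons.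

The step drawn here, read from left to right, is a hetero-Diels-Alder reaction of a diene with a heterodienophile.

Now, what could you foresee with no computer at hand? A forecaster looking at these structures reasoned that the fluoromethyl group would lower the acceptor orbital of the carbonyl and that the phenoxy oxygen would raise the donor orbital of the diene. The forecaster thought that the orbital match would be decent. It reasoned that a carbonyl partner with no catalyst would still need activation, since its carbon-oxygen double bond was strong. On the energy balance, the forecaster reasoned that a carbon-carbon and a carbon-oxygen single bond would form at the cost of a carbon-carbon and a carbon-oxygen pi bond. The strong carbonyl pi bond should shrink the gain below that of an all-carbon cycloaddition. Lost conjugation of the phenoxy group should moderate it further, and the step should still run clearly downhill.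

One saddle point can carry several correct numbers, and we will meet them one at a time. The setting, unless another is named: electronic energy, ωB97M-V/def2-TZVP//B3LYP-D3(BJ)/def2-SVP, the gas phase, with a barrier measured from the separated molecules. The transition state computed for this step is the exo one; the endo one lies lower in energy. The calculation arrives at a 27.0 kcal/mol barrier in electronic energy above the separated molecules at ωB97M-V/def2-TZVP//B3LYP-D3(BJ)/def2-SVP in the gas phase. The blind forecast of 24.0 kcal/mol for the barrier in electronic energy above the separated molecules at ωB97M-V/def2-TZVP//B3LYP-D3(BJ)/def2-SVP in the gas phase was 3.0 kcal/mol too low.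

Next, keep the structures and change the method. On the geometries optimised at B3LYP-D3(BJ)/def2-SVP, the saddle point's and those of the minima on both sides, the barrier in electronic energy above the separated molecules in the gas phase comes to 20.3 kcal/mol at B3LYP-D3(BJ)/def2-SVP, 25.5 kcal/mol at B3LYP-D3(BJ)/def2-TZVP, 21.9 kcal/mol at M06-2X/6-31G(d), 23.1 kcal/mol at PBE0-D3(BJ)/def2-TZVP and 27.0 kcal/mol at ωB97M-V/def2-TZVP. Take the level of the geometries as the reference point. Going from B3LYP-D3(BJ)/def2-SVP to B3LYP-D3(BJ)/def2-TZVP//B3LYP-D3(BJ)/def2-SVP, in electronic energy in the gas phase, raises the barrier, counted from the separated molecules, by 5.2 kcal/mol. In the same way, going from B3LYP-D3(BJ)/def2-SVP to M06-2X/6-31G(d)//B3LYP-D3(BJ)/def2-SVP, in electronic energy in the gas phase, raises the barrier, counted from the separated molecules, by 1.6 kcal/mol, and going from B3LYP-D3(BJ)/def2-SVP to PBE0-D3(BJ)/def2-TZVP//B3LYP-D3(BJ)/def2-SVP, in electronic energy in the gas phase, raises the barrier, counted from the separated molecules, by 2.8 kcal/mol.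

Last comes the medium. Going from the gas phase to a conductor-like polarizable continuum model of acetonitrile at B3LYP-D3(BJ)/def2-SVP, in electronic energy, moves the barrier, counted from the separated molecules, by 0.9 kcal/mol: the two values count as about the same, and going from the gas phase to the SMD (solvation model based on density) continuum model of acetonitrile at B3LYP-D3(BJ)/def2-SVP, in electronic energy, moves the barrier, counted from the separated molecules, by 0.4 kcal/mol: the two values count as about the same. Turning to the other solvent, going from the gas phase to a conductor-like polarizable continuum model of toluene at B3LYP-D3(BJ)/def2-SVP, in electronic energy, moves the barrier, counted from the separated molecules, by 0.5 kcal/mol: the two values count as about the same, and going from the gas phase to the SMD (solvation model based on density) continuum model of toluene at B3LYP-D3(BJ)/def2-SVP, in electronic energy, moves the barrier, counted from the separated molecules, by 0.6 kcal/mol: the two values count as about the same.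

So where does the step lead? The path ends at a -21.8 kcal/mol reaction energy in electronic energy between the minima at the two ends of the path at ωB97M-V/def2-TZVP//B3LYP-D3(BJ)/def2-SVP in the gas phase. The same two ends show a -18.7 kcal/mol reaction energy in electronic energy between the minima at the two ends of the path at B3LYP-D3(BJ)/def2-SVP in the gas phase. The separated molecules come to a -27.9 kcal/mol reaction energy in electronic energy between the separate, relaxed molecules of the two sides at ωB97M-V/def2-TZVP//B3LYP-D3(BJ)/def2-SVP in the gas phase. The blind forecast of -18.0 kcal/mol for the reaction energy in electronic energy between the separate, relaxed molecules of the two sides at ωB97M-V/def2-TZVP//B3LYP-D3(BJ)/def2-SVP in the gas phase was 9.9 kcal/mol too high.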